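`CC(C)C[C:1]([N-:9][N+:6]#[C:4]C)=[O:2]`

Two groups sit at the reacting atoms as drawn: an isobutyl group on C1 and a methyl group on C4. The reaction is `CC(C)C[C:1]([N-:9][N+:6]#[C:4]C)=[O:2]>>CC(C)C[c:1]1[n:9][n:6][c:4](C)[o:2]1`. As drawn, from left to right, this step is a ring closure of an N-acyl nitrile imine to a 1,3,4-oxadiazole.

In the reactant, C1 is a carbonyl carbon. It is joined to the methylene end of the isobutyl group, has a double bond to O2 and a single bond to N9. N9 carries a formal negative charge and is bonded to C1 and N6. N6 carries a formal positive charge and stands between N9 and C4, with a triple bond to C4. C4 bears the methyl group and has no bond to O2. The reacting atoms therefore make an open chain of five, running O2, C1, N9, N6, C4, with O2 at one end and C4 at the other.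

Closing that chain takes one new bond: C4-O2 forms. No bond breaks outright, and the other changes are changes of bond order. C1-O2 drops to a single bond. N9-C1 rises to a double bond. C4-N6 drops to a double bond. No bond to hydrogen changes, and the isobutyl and methyl groups stay as drawn.

The product has a new five-membered ring with O2 as its one oxygen, and the formal charges on N9 and N6 are gone. C1 now bears the isobutyl group, and C4 bears the methyl group, each carbon bonded to O2.

On geometries from B3LYP-D3(BJ)/def2-SVP throughout: electronic energies in the gas phase, with barriers from the reactant at its lowest located minimum. This step's barrier reads 7.6 kcal/mol at M06-2X/def2-TZVP and 4.5 kcal/mol at ωB97M-V/def2-TZVP, a move by -3.1 kcal/mol. Eight of ten of the 49 steps of its class computed alike show a move between -3.6 kcal/mol and -3.2 kcal/mol, with a median of -3.3 kcal/mol: this step lies over the upper end of that span. Add the class's median to a barrier at M06-2X/def2-TZVP: in eight of ten or more of these steps the sum lay within 0.3 kcal/mol of the barrier at ωB97M-V/def2-TZVP; on a next step of the class allow for as much. On this step itself 7.6 kcal/mol with the median added gives 4.3 kcal/mol, 0.2 kcal/mol from the 4.5 kcal/mol at ωB97M-V/def2-TZVP: within that allowance; that allowance is the span's longer side: a step can lie beyond the nearer end of the span and within the allowance; with nothing added the two barriers lie 3.1 kcal/mol apart; this step is one of the 49 steps counted.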